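Which bonds change when two molecules of one ketene combine, and what barrier does that step carry? Read from the drawing of `CC[C:5](C)=[C:8]=O.CCC(C)=[C:1]=[O:9]>>CC/C(C)=[C:1]1/[C@:5](C)(CC)[C:8](=O)[O:9]1`, the groups at the reacting atoms are a methyl and an ethyl group on C5 and, on the unlabelled carbon next to C1, another methyl and ethyl group; C8 and C1 themselves carry no substituent beyond their double bonds, and O9 is a terminal oxygen.

As drawn, from left to right, this step is a [2+2] cycloaddition of two ketenes to a 4-alkylidene beta-lactone (the diketene type).

Both reactants have the same structure, `CCC(C)=C=O`: a carbon bearing the two alkyl groups, double-bonded to a central carbon, which is double-bonded to oxygen. The labels tell the two molecules apart. In one, C5 is the alkyl-bearing carbon and C8 the central carbon, and the oxygen on C8 stays unlabelled. In the other, C1 is the central carbon and O9 its oxygen, and the alkyl-bearing carbon stays unlabelled.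

Two bonds form between the molecules. C5-C1 links the alkyl-bearing carbon of one ketene to the central carbon of the other. C8-O9 links the remaining central carbon to the oxygen of the other molecule. Within the molecules, C5-C8 drops to a single bond, and C1-O9 drops to a single bond. New in the product is a four-membered ring of C1, C5, C8 and O9. C5 now bears its methyl and ethyl groups and is a drawn stereocentre, C8 keeps a carbonyl oxygen outside the ring, and C1 bears an exocyclic double bond to the carbon with the other methyl and ethyl groups.

In this class two molecules meet at the saddle point; level, geometries and harmonic frequencies: B3LYP-D3(BJ)/def2-SVP, gas phase; both barriers count from the separated molecules. Vibrations keep half a quantum each even at absolute zero: the zero-point energy; its change on the way to the saddle point goes into the barrier. The barrier goes from 21.1 kcal/mol in electronic energy to 22.2 kcal/mol with zero-point energy: by +1.1 kcal/mol. 272 reactions counted for the class: a median correction of +1.3 kcal/mol, four in five between +0.8 kcal/mol and +1.9 kcal/mol. Adding 1.3 kcal/mol to the electronic barrier of each of these reactions gave the one with zero-point energy to within 0.6 kcal/mol in at least four cases in five: the margin to keep. Here: 21.1 kcal/mol plus 1.3 kcal/mol makes 22.4 kcal/mol, against 22.2 kcal/mol computed: 0.2 kcal/mol apart, inside the margin.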